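A: Start at the reactant end of the path, with the molecule as drawn: `CCOC(=O)[C:9](/[CH:5]=[CH:1]\[CH:2]=[CH2:4])=[C:3]=O>>CCOC(=O)[C:9]1=[CH:5][CH:1]=[CH:2][CH2:4][C:3]1=O`.

B: Read me the left side.

A: C3 is the ketene carbon, with a double bond to its oxygen and a double bond to C9. C9 also carries the ester group and C5. From C5 a chain runs on through C1 and C2 to C4, a methylene end. The chain has its double bonds at C5-C1 and C2-C4.

B: And the right side?

A: The product as drawn holds a six-membered ring, with a ketone carbon and the ester group on the neighbouring ring carbon.

B: Which bonds have to change to get there?

A: C3-C4 forms. It is the one new bond. C9-C5 rises to a double bond, and C1-C2 rises to a double bond. C3-C9 drops to a single bond, C5-C1 drops to a single bond, and C2-C4 drops to a single bond.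

B: How would you class the step?

A: As drawn, from left to right, this step is a six-electron ring closure of a dienylketene to a cyclohexa-2,4-dienone.

B: Then three things stay open. How high is the barrier? Where does the transition state lie? How many stages does the path have?

A: We follow the path and take them as they come. Let us fix the terms: barriers are counted from the minimum at the reactant end of the path; unless something else is named they are given in electronic energy, in the gas phase, at B3LYP-D3(BJ)/def2-SVP. The bond orders are of Wiberg's kind, in the IAO basis.

B: Which atoms do we look at along the way?

A: C3 and C4, the two ends of the new bond.

B: Where are C3 and C4 at the earliest point you have?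

A: At 5% of the stretch of the path in which the bonds change the electronic energy at B3LYP-D3(BJ)/def2-SVP in the gas phase is 3.9 kcal/mol above the minimum at the reactant end of the path, with C3-C4 at 2.57 Å (bond order 0.07).

B: Where does the transition state lie?

A: The transition state comes at 44% of the stretch of the path in which the bonds change, and judged by how far the bond changes have come, the transition state is early.

B: How high does it stand?

A: The calculation gives a barrier of 8.0 kcal/mol in electronic energy above the minimum at the reactant end of the path at B3LYP-D3(BJ)/def2-SVP in the gas phase. Beside it stands a barrier of 11.5 kcal/mol in electronic energy above the minimum at the reactant end of the path at ωB97M-V/def2-TZVP//B3LYP-D3(BJ)/def2-SVP in the gas phase.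

B: How many stages does the path have?

A: The path runs in one stage.

B: At what point of the stretch does C3-C4 reach half of its change?

A: C3-C4 reaches half of its change at 57% of the stretch of the path in which the bonds change.

B: And C3 and C4 at the next point?

A: At 72% of the stretch of the path in which the bonds change the electronic energy at B3LYP-D3(BJ)/def2-SVP in the gas phase is 1.2 kcal/mol below the minimum at the reactant end of the path, with C3-C4 at 1.88 Å (bond order 0.70). The point at 72% of that stretch is not the path's end: its energy stands 22.0 kcal/mol above the minimum at the product end of the path. The step has a reaction energy in electronic energy between the minima at the two ends of the path at B3LYP-D3(BJ)/def2-SVP in the gas phase that comes to -23.2 kcal/mol.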